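Student: What happens along this step, `N#Cc1ccc([C:2]#[N+:3][CH2-:1])cc1.CN(C)C(=O)[C:6]#[N:5]>>CN(C)C(=O)[C:6]1=[N:5][CH2:1][N:3]=[C:2]1c1ccc(C#N)cc1`, and what does it cost?

Tutor: Start with the bonds. Two have to form, C2-C6 and C1-N5, and none has to break outright. C6-N5 and C2-N3 are each drawn triple on the left and double on the right. As drawn, from left to right, this step is a 1,3-dipolar cycloaddition of a nitrile ylide to a cyano group. Partner A is `[CH2-:1][N+:3]#[C:2]c1ccc(C#N)cc1`, which bears C1, C2 and N3, and partner B is `CN(C)C(=O)[C:6]#[N:5]`, which bears N5 and C6. Now look at what sits on the reacting atoms. C1 is a methylene end joined to N3. C2 carries the benzene ring, whose own cyano group is drawn alike on both sides of the arrow. C6 carries the dimethylamide group. The product is drawn with a five-membered ring.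

That leaves several open questions. How long are the new bonds at the saddle point? Is one of them further along than the other? Which partner gives electrons to which? What does it cost to bend each partner into shape, and how high is the climb?

Take the geometry to begin with. The optimised saddle point has lengths of 2.22 Å for C2-C6 and 2.36 Å for C1-N5 at the transition state. For comparison, the path finishes with C2-C6 measuring 1.51 Å at the product end of the path and C1-N5 measuring 1.45 Å.

Now for the progress of each bond. For this part, by bond order is meant the Wiberg bond order in the IAO basis, by charge the IAO charge, at B3LYP-D3(BJ)/def2-SVP. At the transition state, C2-C6 and C1-N5 are about equally far along. In numbers, the bond order of C2-C6 at the transition state, 0.26, and that of C1-N5, 0.23, are about the same. The two forming bonds have made 24% of their change in bond order on average at the transition state, and the saddle point is early. The bonds already in place carry a C6-N5 bond order of 2.58 at the transition state and a C1-N3 bond order of 1.51.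

Which way do the electrons go? Partner A has given up 0.19 e of charge at the transition state, and partner B has taken up 0.19 e of charge at the transition state.

Energies come next, and the level is ωB97M-V/def2-TZVP//B3LYP-D3(BJ)/def2-SVP in the gas phase, the energies are given in enthalpy and a barrier is counted from the complex of the two partners, unless something else is named. What do the frontier orbitals say about the two possible pairings? The gap from the HOMO of partner A to the LUMO of partner B at B3LYP-D3(BJ)/def2-SVP, 4.4 eV, is smaller than the gap from the HOMO of partner B to the LUMO of partner A at B3LYP-D3(BJ)/def2-SVP, 5.2 eV.

What about the price of bending the two molecules? The electronic distortion energy of partner A at B3LYP-D3(BJ)/def2-SVP in the gas phase, 13.5 kcal/mol, is larger than that of partner B, 5.2 kcal/mol. Set against this cost is an electronic interaction energy of -21.1 kcal/mol between the two distorted partners at the transition state at B3LYP-D3(BJ)/def2-SVP in the gas phase.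

Then the climb itself: how high is it? The calculation gives a barrier of 8.9 kcal/mol in enthalpy above the complex of the two partners at ωB97M-V/def2-TZVP//B3LYP-D3(BJ)/def2-SVP in the gas phase. The path has a single stage.

And where does the step end? It closes with a -57.0 kcal/mol reaction energy in enthalpy between the minima at the two ends of the path at ωB97M-V/def2-TZVP//B3LYP-D3(BJ)/def2-SVP in the gas phase.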